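`C[C:7](=[CH2:4])[CH2:5]/[CH:3]=[CH:2]/N`

A: Start with the ring of six reacting atoms at the saddle point: C4, C7, C5, C3, C2 and H2. The reactant is `C[C:7](=[CH2:4])[CH2:5]/[CH:3]=[CH:2]/N`.
B: Read the changes off the drawing for me.
A: H2 leaves C2 and goes to C4. That means C4-H2 forms and H2-C2 breaks. The carbon chain is cut where C5-C3 breaks. Around these three, C7-C5 rises to a double bond, C4-C7 drops to a single bond, and the C2-C3 double bond becomes a triple bond.
B: So one molecule becomes two?
A: Yes, `[CH2:5]=[C:7](C)[CH3:4]` and `[CH:3]#[C:2]N`. The amino group stays on C2 throughout, and the methyl group stays on C7.
B: Where do the geometries come from?
A: The saddle point and the minima on both sides of it were optimised at B3LYP-D3(BJ)/def2-SVP. The other levels are single points on those structures.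
B: Then the questions are plain. How high is the barrier, and what happens to that number when the level is changed? State your conventions before any energy.
A: Throughout, energies are given in electronic energy at B3LYP-D3(BJ)/def2-SVP in the gas phase, unless something else is named, and a barrier is counted from the minimum at the reactant end of the path.
B: Shifts come before barriers. What does the dispersion term do on its own?
A: For this saddle point, at B3LYP-D3(BJ)/def2-SVP, in electronic energy, the D3(BJ) dispersion term moves the barrier, counted from the minimum at the reactant end of the path, by 0.6 kcal/mol, which counts as about the same.
B: And the step to the other functional with its own basis set?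
A: Here going from B3LYP-D3(BJ)/def2-SVP to ωB97M-V/def2-TZVP//B3LYP-D3(BJ)/def2-SVP, in electronic energy in the gas phase, raises the barrier, counted from the minimum at the reactant end of the path, by 4.5 kcal/mol.
B: Now the barriers themselves, in that order of levels.
A: For the hydrogen transfer with cleavage of the chain, the barrier in electronic energy above the minimum at the reactant end of the path in the gas phase, always with the saddle point and the minima on both sides as optimised at B3LYP-D3(BJ)/def2-SVP, comes to 69.9 kcal/mol at B3LYP-D3(BJ)/def2-SVP, 70.6 kcal/mol at B3LYP/def2-SVP and 74.5 kcal/mol at ωB97M-V/def2-TZVP.
B: What about the energy of the two fragments against the reactant? Take the geometry's own level as the start.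
A: The calculation finds a reaction energy in electronic energy between the minima at the two ends of the path at B3LYP-D3(BJ)/def2-SVP in the gas phase that comes to 40.0 kcal/mol.
B: And with the dispersion term left out?
A: That single point yields a reaction energy in electronic energy between the minima at the two ends of the path at B3LYP/def2-SVP//B3LYP-D3(BJ)/def2-SVP in the gas phase that comes to 37.6 kcal/mol.
B: And the remaining level?
A: There the result is a reaction energy in electronic energy between the minima at the two ends of the path at ωB97M-V/def2-TZVP//B3LYP-D3(BJ)/def2-SVP in the gas phase that comes to 37.5 kcal/mol.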